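`C=C/[CH:1]=[N+:6](/C)[O-:7].CC/[CH:4]=[CH:3]/C=O`

Five reacting atoms, C1, N6, O7, C4 and C3, form the ring at the saddle point of the step `C=C/[CH:1]=[N+:6](/C)[O-:7].CC/[CH:4]=[CH:3]/C=O>>C=C[C@@H:1]1[N:6](C)[O:7][C@@H:4](CC)[C@@H:3]1C=O`. In the left-hand molecule, C1 carries a vinyl group and is doubly bonded to N6. N6 bears a methyl group and a positive formal charge, and it is joined to O7, which bears a negative formal charge. In the other molecule, C3 and C4 are joined by a double bond; C3 carries the formyl group and C4 the ethyl group. Two bonds form, C1-C3 and O7-C4. C1-N6 drops to a single bond, and so does C3-C4. The drawn product has no formal charges and contains a five-membered ring of C1, N6, O7, C4 and C3, with the vinyl, methyl, ethyl and formyl groups as substituents. The step drawn here, read from left to right, is a 1,3-dipolar cycloaddition of a nitrone to an alkene.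

The saddle point and the minima on both sides were optimised at B3LYP-D3(BJ)/def2-SVP, and the saddle point is exo with respect to the formyl group and s-trans. Every other level here is a single point on those geometries. How high is the barrier at the level of the geometry, and what do the two single-point levels give? Energies are given in electronic energy at B3LYP-D3(BJ)/def2-SVP in the gas phase and a barrier is counted from the separated molecules, unless something else is named. The geometry's own level gives an 8.8 kcal/mol barrier at B3LYP-D3(BJ)/def2-SVP in the gas phase, in electronic energy, above the separated molecules. The first single-point level gives a 7.2 kcal/mol barrier at PBE0-D3(BJ)/def2-SVP//B3LYP-D3(BJ)/def2-SVP in the gas phase, in electronic energy, above the separated molecules. The second gives a 15.1 kcal/mol barrier at ωB97X-D/def2-TZVP//B3LYP-D3(BJ)/def2-SVP in the gas phase, in electronic energy, above the separated molecules.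

And how far apart do the two sides of the step lie at each level? The geometry's own level gives a reaction energy of -17.6 kcal/mol at B3LYP-D3(BJ)/def2-SVP in the gas phase, in electronic energy, between the separate, relaxed molecules of the two sides. From the first single-point level comes a reaction energy of -24.7 kcal/mol at PBE0-D3(BJ)/def2-SVP//B3LYP-D3(BJ)/def2-SVP in the gas phase, in electronic energy, between the separate, relaxed molecules of the two sides. From the second comes a reaction energy of -19.3 kcal/mol at ωB97X-D/def2-TZVP//B3LYP-D3(BJ)/def2-SVP in the gas phase, in electronic energy, between the separate, relaxed molecules of the two sides.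

What remains is the difference between each single-point barrier and the barrier at the geometry's own level, taken in the same order. With B3LYP-D3(BJ)/def2-SVP as the reference, PBE0-D3(BJ)/def2-SVP//B3LYP-D3(BJ)/def2-SVP gives a barrier, counted from the separated molecules, that is 1.6 kcal/mol lower, in electronic energy in the gas phase. Next, with B3LYP-D3(BJ)/def2-SVP as the reference, ωB97X-D/def2-TZVP//B3LYP-D3(BJ)/def2-SVP gives a barrier, counted from the separated molecules, that is 6.3 kcal/mol higher, in electronic energy in the gas phase.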